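I start with what sits on the reacting atoms. The first molecule is `O=[C:9]=[CH:3]Cl`, a ketene. Its terminal carbon C3 carries one chlorine and one hydrogen. C3 is double-bonded to C9, and C9 also carries the ketene oxygen. The second molecule is `COC(=O)OC[CH:1]=[O:8]`, an aldehyde. Its carbon C1 is double-bonded to O8 and carries one hydrogen. A methylene stands next to C1, and that methylene is tied through an oxygen to a methyl carbonate. So one reacting carbon bears a chlorine, and the other bears a carbonate arm.

Now I pair the atoms. C3 meets C1, and C9 meets O8. I commit to that pairing. Two bonds form. C3-C1 forms. C9-O8 forms. C3-C9 drops to a single bond. C1-O8 drops to a single bond. The atoms C1, C3, C9 and O8 then make up the ring. The product is a four-membered lactone.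

That product comes in two forms. The trans lactone path ends in `COC(=O)OC[C@@H:1]1[O:8][C:9](=O)[C@H:3]1Cl`. The cis lactone path ends in `COC(=O)OC[C@@H:1]1[O:8][C:9](=O)[C@@H:3]1Cl`. Both paths make the same bonds. They part at one point only, the configuration at C3 relative to C1. What can the structures alone say about this fork?

The forecaster pictured a twisted approach. O8 would begin to bond to C9 in that approach. The forecaster reasoned that the substituent on C1 would be drawn toward the substituent on C3. The orbitals should align best in that arrangement. That would lead to the cis lactone, with the chlorine and the carbonate arm on the same side. The forecaster argued that the lone pairs of the chlorine would reinforce this arrangement. The trans arrangement would lose that alignment and would pay for it in the twist of the forming ring. The forecaster judged that moving the two groups apart would repay none of this. The forecaster expected that the cis lactone path would have the lower barrier.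

Now the energies. What follows is electronic energy at ωB97M-V/def2-TZVP on geometries from B3LYP-D3(BJ)/def2-SVP in the gas phase wherever nothing else is named, with each barrier counted from the separated molecules. The blind forecast that the cis lactone path would have the lower barrier does not hold: the barrier in electronic energy above the separated molecules at ωB97M-V/def2-TZVP//B3LYP-D3(BJ)/def2-SVP in the gas phase on the cis lactone path, 17.5 kcal/mol, and that on the trans lactone path, 16.7 kcal/mol, are about the same.

Next I put a figure on the gap. The barrier in electronic energy above the separated molecules at ωB97M-V/def2-TZVP//B3LYP-D3(BJ)/def2-SVP in the gas phase of the trans lactone path and that of the cis lactone path lie 0.8 kcal/mol apart, which counts as about the same. The trans lactone path and the cis lactone path lie too close to name a winner.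

I look inside the transition states now. Charges are IAO charges and bond orders are Wiberg bond orders in the IAO basis, at B3LYP-D3(BJ)/def2-SVP. Where does each saddle point stand on its path? The transition state is early in both paths.

I take the forming bonds and the carbons next. The two paths are about the same in the share of its change in bond order that C3-C1 has made, the share of its change in bond order that C9-O8 has made, the charge on C3, the charge on C9 and the charge on C1, all at the transition state.

I stay with the cis lactone path for a moment and ask how its two new bonds stand against each other. At the transition state of the cis lactone path, C3-C1 and C9-O8 are about equally far along.

One atom is still open, the aldehyde oxygen O8. The charge on O8 at the transition state of the cis lactone path, -0.43 e, is more negative than that at the transition state of the trans lactone path, -0.40 e.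

Then I go to the products. The reaction energy in electronic energy between the separate, relaxed molecules of the two sides at ωB97M-V/def2-TZVP//B3LYP-D3(BJ)/def2-SVP in the gas phase on the cis lactone path, -38.5 kcal/mol, and that on the trans lactone path, -39.2 kcal/mol, are about the same.

One more pair of barriers remains. The barrier in electronic energy above the separated molecules at B3LYP-D3(BJ)/def2-SVP in the gas phase on the trans lactone path, 11.8 kcal/mol, is lower than that on the cis lactone path, 13.1 kcal/mol.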